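Student: This sulfonium ylide gives two molecules; how far apart do its two reaction energies lie, and what margin do I keep for a further step of the same kind?

Tutor: Start with what the drawing puts at the reacting atoms: `C[C:7](C)([S@@+:6](c1cccc(Cl)c1)[CH2-:1])[CH3:9]>>Clc1cccc([S:6][CH3:1])c1.C[C:7](C)=[CH2:9]`. On the left, S6 carries a positive charge and holds three groups: the methylene carbon C1, which carries the negative charge, a chlorophenyl ring with its chlorine meta to S6, and the tert-butyl group, attached through C7. C9 is one of the three methyl carbons of that tert-butyl group, and H9 is one of the hydrogens on C9. The step drawn here, read from left to right, is an alpha',beta elimination of a free sulfonium ylide over five centres, the ylide carbon taking the beta hydrogen, giving an alkene and a sulfide. The reactant is this one ylide, `[CH2-:1][S@+:6](c1cccc(Cl)c1)[C:7](C)(C)[CH3:9]`, and S6 is drawn as a stereocentre in it. The right side holds two neutral molecules. One is the sulfide `[CH3:1][S:6]c1cccc(Cl)c1`, methyl meta-chlorophenyl sulfide, in which C1 has become a methyl group on S6. The other is the alkene `[CH2:9]=[C:7](C)C`, isobutene, with C7 and C9 as its double-bonded carbons and two methyl groups on C7. H9-C1 forms as the one new bond. H9-C9 breaks, and C7-S6 breaks. C9-C7 rises to a double bond. The formal charges on S6 and C1 are gone on the right side.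

For both reaction energies the reactant side's energy is taken off the product side's: a difference between the separate, relaxed molecules of the two sides; the class is one in which one molecule becomes two; a single level serves throughout, B3LYP-D3(BJ)/def2-SVP in the gas phase, for geometries and harmonic frequencies too; each species counts as an ideal gas at 1 atm, 298.15 K; what is called the entropy term is minus the temperature times the change of entropy: plus where entropy is lost, minus where it is gained. The electronic reaction energy of this step, -33.3 kcal/mol, becomes -46.9 kcal/mol in free energy: the correction amounts to -13.6 kcal/mol. The entropy term alone comes to -12.9 kcal/mol: two molecules move and turn freely where one did, and what was vibration is now free motion; the rest of the correction, -0.7 kcal/mol, is zero-point energy and thermal enthalpy. Across all classes, over 8,900 computed steps in which one molecule becomes two (none larger than 27 non-hydrogen atoms), the correction has a median of -15.2 kcal/mol, and four in five lie between -17.1 kcal/mol and -13.4 kcal/mol; without a class to go by, the rule by the count of molecules gives the estimate: the electronic reaction energy less 15.2 kcal/mol, with a margin of 1.9 kcal/mol. The margin is too narrow for some kinds of splitting, though, which take off about 18 kcal/mol. Within the class, over 62 counted steps, the correction has its median at -13.0 kcal/mol; -13.9 kcal/mol to -12.0 kcal/mol holds four of five; the step told here stands inside that range. To estimate the reaction energy in free energy of a further step of this class, take 13.0 kcal/mol off its electronic reaction energy and allow a margin of 1.0 kcal/mol (how far that range reaches from its median: at least four in five of the counted steps stay within that margin); what the margin covers is the correction's spread, not the error of a reaction energy. This step by the count of molecules: -48.5 kcal/mol, against -46.9 kcal/mol from the calculation, a gap of 1.6 kcal/mol, inside the count's margin of 1.9 kcal/mol. With the class's median instead, -33.3 kcal/mol less 13.0 kcal/mol makes -46.3 kcal/mol, 0.6 kcal/mol away from the computed -46.9 kcal/mol, inside the class's margin of 1.0 kcal/mol; here the class's rule comes nearer.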